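`C=[CH:2]/[C:5](=[CH:6]/N)[NH2:3]`

Both reactions share one skeleton and one set of bond changes. In each reactant a vinyl group is attached through C2 to C5, C5 carries the amino nitrogen N3 and is drawn with a double bond to C6, and C6 bears a second amino group. In the step under study the vinyl carbon C2 moves from C5 to its neighbour: the C6-C2 bond forms, the C5-C2 bond breaks, and C2, C5 and C6 make up a ring of three atoms at the transition state. The product is drawn with a formal negative charge on C5 and a formal positive charge on N3. For the hydrogen member the reaction is `C=[CH:2]/[C:5](=[CH:6]/N)[NH2:3]>>C=[CH:2][CH:6](N)[C-:5]=[NH2+:3]`, and for the carbamoyl member it is `C=[CH:2]/[C:5](=[C:6](/N)C(N)=O)[NH2:3]>>C=[CH:2][C:6](N)(C(N)=O)[C-:5]=[NH2+:3]`.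

The one change lies on C6. The hydrogen that C6 carries in `C=[CH:2]/[C:5]([NH2:3])=[CH:6]/N` is replaced by a carbamoyl group in `C=[CH:2]/[C:5]([NH2:3])=[C:6](/N)C(N)=O`. The varied group therefore sits directly on an atom that gains a bond, the destination of the migrating vinyl group, and next to C5, the atom that gives that group up. Three questions are open. How high is the barrier in each member? How long are the two bonds to C2 at each transition state? What charge sits on C6 and on C5 there?

For the energies, unless something else is named, an energy here is an electronic energy at ωB97M-V/def2-TZVP on geometries from B3LYP-D3(BJ)/def2-SVP in the gas phase, and a barrier is counted from the minimum at the reactant end of the path. The calculation gives that going from the hydrogen member to the carbamoyl member lowers the barrier in electronic energy above the minimum at the reactant end of the path at ωB97M-V/def2-TZVP//B3LYP-D3(BJ)/def2-SVP in the gas phase by 4.3 kcal/mol, from 64.6 kcal/mol to 60.3 kcal/mol.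

The group stands on C6. The bond to ask about next is C6-C2, the new bond at the substituted carbon. For the description of the transition states, charges are IAO charges and bond orders are Wiberg bond orders in the IAO basis, at B3LYP-D3(BJ)/def2-SVP. According to the calculation, C6-C2 at the transition state of the carbamoyl member, 1.72 Å, is longer than that bond at the transition state of the hydrogen member, 1.68 Å. Within the hydrogen member, C6-C2 at the transition state of the hydrogen member, 1.68 Å, is shorter than C5-C2, 1.72 Å, and C6-C2 is further along than C5-C2 at the transition state of the hydrogen member. Within the carbamoyl member the calculation finds that C6-C2 at the transition state of the carbamoyl member, 1.72 Å, and C5-C2, 1.74 Å, are about the same. As for the breaking bond and the migrating carbon, the two members are about the same in the C5-C2 distance and the charge on C2, all at the transition state.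

Next come the charges on the two carbons between which C2 travels. At the substituted carbon the calculation gives that the charge on C6 at the transition state of the carbamoyl member, 0.10 e, is more positive than that at the transition state of the hydrogen member, 0.01 e. At the carbon that C2 leaves, the charge on C5 at the transition state of the carbamoyl member, -0.15 e, is more negative than that at the transition state of the hydrogen member, -0.12 e. On the position along the path, the transition state is central in both members.

Where does the step end in each case? The calculation gives that the reaction energy in electronic energy between the minima at the two ends of the path at ωB97M-V/def2-TZVP//B3LYP-D3(BJ)/def2-SVP in the gas phase for the hydrogen member, 37.4 kcal/mol, is higher than that for the carbamoyl member, 33.6 kcal/mol.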